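The ring of atoms in which the bonds change has five members at the saddle point, and the drawn reaction names them: `C[C:4](C#N)=[N+:8]=[N-:3].CCC[C:1]#[N:5]>>CCC[C:1]1=[N:5][N:3]=[N:8][C@@:4]1(C)C#N`.

As drawn, from left to right, this step is a 1,3-dipolar cycloaddition of a diazo compound to a cyano group.

What has to happen can be read off the structures. C4 carries a methyl group and a cyano group, and it bonds to C1, the cyano carbon of the other molecule, which carries a propyl chain. N3, the end nitrogen of the diazo unit, bonds to N5. C4-C1 forms and N3-N5 forms, and in the product C1, N5, N3, N8 and C4 make up a ring of five atoms. In the drawing, C4-N8 drops to a single bond, and C1-N5 goes from triple to double.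

The saddle point and the minima on both sides were optimised at B3LYP-D3(BJ)/def2-SVP, and every other level here is a single point on those geometries. A careful reader now has two questions. How far does the barrier differ from one level to another? And what is the barrier at each level? The setting, unless another is named: electronic energy, B3LYP-D3(BJ)/def2-SVP, the gas phase, with a barrier measured from the separated molecules.

Take the shifts one level at a time, and begin with the names closest to that of the geometry's level. Set against B3LYP-D3(BJ)/def2-SVP, B3LYP/6-31G(d)//B3LYP-D3(BJ)/def2-SVP raises the barrier, counted from the separated molecules, by 5.1 kcal/mol; both barriers are in electronic energy in the gas phase. What of the remaining level with that functional in its name? Set against B3LYP-D3(BJ)/def2-SVP, B3LYP-D3(BJ)/def2-TZVP//B3LYP-D3(BJ)/def2-SVP raises the barrier, counted from the separated molecules, by 2.5 kcal/mol; both barriers are in electronic energy in the gas phase. What does a new functional name bring? Set against B3LYP-D3(BJ)/def2-SVP, M06-2X/def2-TZVP//B3LYP-D3(BJ)/def2-SVP raises the barrier, counted from the separated molecules, by 5.8 kcal/mol; both barriers are in electronic energy in the gas phase. Two levels remain, with one functional name and two basis sets. Set against B3LYP-D3(BJ)/def2-SVP, ωB97X-D/6-311+G(d,p)//B3LYP-D3(BJ)/def2-SVP raises the barrier, counted from the separated molecules, by 3.2 kcal/mol; both barriers are in electronic energy in the gas phase. For the other basis set, set against B3LYP-D3(BJ)/def2-SVP, ωB97X-D/def2-TZVP//B3LYP-D3(BJ)/def2-SVP raises the barrier, counted from the separated molecules, by 5.3 kcal/mol; both barriers are in electronic energy in the gas phase.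

A shift tells nothing until the barrier itself stands beside it. The starting number is a barrier of 21.0 kcal/mol at B3LYP-D3(BJ)/def2-SVP in the gas phase, in electronic energy, above the separated molecules. In the same order of levels, next comes a barrier of 26.1 kcal/mol at B3LYP/6-31G(d)//B3LYP-D3(BJ)/def2-SVP in the gas phase, in electronic energy, above the separated molecules. Its neighbour in the list is a barrier of 23.5 kcal/mol at B3LYP-D3(BJ)/def2-TZVP//B3LYP-D3(BJ)/def2-SVP in the gas phase, in electronic energy, above the separated molecules. The new functional name brings a barrier of 26.8 kcal/mol at M06-2X/def2-TZVP//B3LYP-D3(BJ)/def2-SVP in the gas phase, in electronic energy, above the separated molecules. The pair that remains opens with a barrier of 24.2 kcal/mol at ωB97X-D/6-311+G(d,p)//B3LYP-D3(BJ)/def2-SVP in the gas phase, in electronic energy, above the separated molecules. It closes with a barrier of 26.3 kcal/mol at ωB97X-D/def2-TZVP//B3LYP-D3(BJ)/def2-SVP in the gas phase, in electronic energy, above the separated molecules.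

One question is still open: what separates the two ends of the path? The answer needs its own count, level by level. The count opens with a reaction energy of -4.0 kcal/mol at B3LYP-D3(BJ)/def2-SVP in the gas phase, in electronic energy, between the separate, relaxed molecules of the two sides. Next stands a reaction energy of 0.0 kcal/mol at B3LYP/6-31G(d)//B3LYP-D3(BJ)/def2-SVP in the gas phase, in electronic energy, between the separate, relaxed molecules of the two sides. Then comes a reaction energy of -0.2 kcal/mol at B3LYP-D3(BJ)/def2-TZVP//B3LYP-D3(BJ)/def2-SVP in the gas phase, in electronic energy, between the separate, relaxed molecules of the two sides. The new functional name brings a reaction energy of -3.7 kcal/mol at M06-2X/def2-TZVP//B3LYP-D3(BJ)/def2-SVP in the gas phase, in electronic energy, between the separate, relaxed molecules of the two sides. The remaining pair opens with a reaction energy of -7.9 kcal/mol at ωB97X-D/6-311+G(d,p)//B3LYP-D3(BJ)/def2-SVP in the gas phase, in electronic energy, between the separate, relaxed molecules of the two sides. It closes with a reaction energy of -6.3 kcal/mol at ωB97X-D/def2-TZVP//B3LYP-D3(BJ)/def2-SVP in the gas phase, in electronic energy, between the separate, relaxed molecules of the two sides.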